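`C[S@@:1](=[O:6])[C:3](C)(CCC(F)(F)F)[CH3:2]`

We start with what hangs on the sulfur. S1 carries a methyl group, the oxygen O6 and the carbon C3. C3 bears four groups: S1, a plain methyl group, a two-carbon chain capped by a trifluoromethyl group, and the methyl carbon C2, which holds the hydrogen we call H2. Walking from O6 through S1, C3 and C2, we reach H2.

We write the step on the board as `C[S@@:1](=[O:6])[C:3](C)(CCC(F)(F)F)[CH3:2]>>C[S:1][OH:6].C[C:3](CCC(F)(F)F)=[CH2:2]`.

The step drawn here, read from left to right, is a sulfoxide syn elimination.

As drawn, H2-O6 forms, H2-C2 breaks and C3-S1 breaks. C2-C3 rises to a double bond, and S1-O6 drops to a single bond. One product is `C[S:1][OH:6]`, with the former H2 on O6, and the other is the alkene `C=C(C)CCC(F)(F)F`.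

So how high is the barrier of this step? And when one of us quotes it, which number is meant: counted from where, and at which level?

We need a convention before we can talk about energies: here the level is ωB97M-V/def2-TZVP//B3LYP-D3(BJ)/def2-SVP in the gas phase, energies are told in electronic energy and a barrier is measured from the reactant at its lowest located minimum, save where something else is named. For this saddle point, the calculation gives a barrier of 34.5 kcal/mol at ωB97M-V/def2-TZVP//B3LYP-D3(BJ)/def2-SVP in the gas phase, in electronic energy, above the reactant at its lowest located minimum.

Now let us look at the starting point of that count. The path has a minimum of its own at the reactant end, and that is a second place to begin. From that zero, the saddle point stands at a barrier of 34.4 kcal/mol at ωB97M-V/def2-TZVP//B3LYP-D3(BJ)/def2-SVP in the gas phase, in electronic energy, above the minimum at the reactant end of the path.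

Next we leave the structures untouched and change only the method used for the energies. What does each choice give?

With the saddle point and the minima on both sides kept as optimised at B3LYP-D3(BJ)/def2-SVP, the barrier in electronic energy above the reactant at its lowest located minimum in the gas phase comes to 22.6 kcal/mol at B3LYP-D3(BJ)/def2-SVP, 27.0 kcal/mol at B3LYP-D3(BJ)/6-31G(d), 29.2 kcal/mol at M06-2X/6-311+G(d,p), 31.1 kcal/mol at M06-2X/6-31G(d) and 34.5 kcal/mol at ωB97M-V/def2-TZVP.

How far does each one move the barrier away from the value at the level of the geometry? We take them one at a time along the board.

With B3LYP-D3(BJ)/def2-SVP as the reference, B3LYP-D3(BJ)/6-31G(d)//B3LYP-D3(BJ)/def2-SVP gives a barrier, counted from the reactant at its lowest located minimum, that is 4.4 kcal/mol higher, in electronic energy in the gas phase.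

Next on the board, with B3LYP-D3(BJ)/def2-SVP as the reference, M06-2X/6-311+G(d,p)//B3LYP-D3(BJ)/def2-SVP gives a barrier, counted from the reactant at its lowest located minimum, that is 6.6 kcal/mol higher, in electronic energy in the gas phase.

And to finish the row, with B3LYP-D3(BJ)/def2-SVP as the reference, M06-2X/6-31G(d)//B3LYP-D3(BJ)/def2-SVP gives a barrier, counted from the reactant at its lowest located minimum, that is 8.5 kcal/mol higher, in electronic energy in the gas phase.

Where does the step lead?

The path ends on a 2.3 kcal/mol reaction energy at B3LYP-D3(BJ)/def2-SVP in the gas phase, in electronic energy, between the minima at the two ends of the path.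

The step has an 11.0 kcal/mol reaction energy at ωB97M-V/def2-TZVP//B3LYP-D3(BJ)/def2-SVP in the gas phase, in electronic energy, between the minima at the two ends of the path.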